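Read as drawn, the step `[NH:9]=[CH2:1].CN(C)[NH:7][CH3:2]>>CN(C)[NH:7][CH2:1][NH:9][CH3:2]` has nothing but hydrogens at the reacting atoms of one molecule and methyl groups at or beside the reacting atoms of the other. By its class are meant the steps of two public data sets, computed anew, that share its pattern of bonds formed, broken and changed in order between the same elements.

One molecule, `[CH2:1]=[NH:9]`, is methanimine: C1 bears two hydrogens, N9 bears one, and a double bond joins the two atoms, with no further substituent at either end. The other, `[CH3:2][NH:7]N(C)C`, is a trimethylhydrazine. N7 carries one hydrogen, the methyl carbon C2 and a dimethylamino group, whose nitrogen bears two methyl groups of its own. C2 bears three hydrogens, and N7 is its one neighbour among the heavy atoms.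

The changes all lie among four atoms: C1, N9, N7 and C2. C1-N7 forms, joining the imine carbon to the hydrazine nitrogen that carries the hydrogen. C2-N9 forms, so the methyl carbon gains the imine nitrogen as its new neighbour. C2-N7 breaks in the same step, and C1-N9 drops to a single bond. Two bonds thus form and one breaks, while the fourth keeps both of its atoms. At the saddle point the reacting atoms form a ring of four atoms, in the sequence C1, N7, C2, N9. The dimethylamino group has no bond on this list.

What is new in `[CH3:2][NH:9][CH2:1][NH:7]N(C)C` is a chain in which C1, now a methylene, links N7 to N9; N7 bears its hydrogen and the dimethylamino group, and N9 bears its hydrogen and the methyl carbon C2.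

Electronic energies in the gas phase, barriers from the separated molecules; both levels on geometries from B3LYP-D3(BJ)/def2-SVP. -0.2 kcal/mol: by so much this step's barrier moves from M06-2X/def2-TZVP, 73.6 kcal/mol, to ωB97M-V/def2-TZVP, 73.4 kcal/mol. The 106 steps of its class computed alike show -0.8 kcal/mol in the median for that change, eight of ten between -1.7 kcal/mol and 0.0 kcal/mol: this step lies inside that span. In eight of ten or more of these steps the class's median, added to the barrier at M06-2X/def2-TZVP, gave the barrier at ωB97M-V/def2-TZVP to within 0.9 kcal/mol: on a next step of the class computed alike allow for that much. On this step itself 73.6 kcal/mol with the median added gives 72.8 kcal/mol, 0.6 kcal/mol from the 73.4 kcal/mol at ωB97M-V/def2-TZVP: within that allowance; without the median added the miss is 0.2 kcal/mol; this step is itself among the 106 steps counted.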